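The starting molecule is `CCCC(C)O`, with labels `C[CH2:6][CH2:2][CH:4](O)[CH3:5]`. C4 carries the hydroxyl group and is joined on one side to the methyl carbon C5 and on the other to the methylene carbon C2. C2 is joined to C6, which bears H6 and an unlabelled methyl group. H5 sits on C5.

Which bonds must change? The products are `[CH2:5]=[CH:4]O`, `[CH2:2]=[CH:6]C` and `[H][H]`. C6-H6 breaks, C4-C2 breaks and C5-H5 breaks, while H6-H5 forms. C2-C6 rises to a double bond, and C4-C5 rises to a double bond as well. The reacting atoms H5, C5, C4, C2, C6 and H6 make up a ring of six atoms at the transition state.

What would one expect from these structures alone? The forecaster reasoned that three strong single bonds are traded for one bond between the hydrogens and two pi bonds, so the transition state should sit late. It reasoned that pulling a hydrogen molecule out of two saturated carbons should be costly, and it expected the hydroxyl group on C4 to help only slightly. The forecaster thought the two hydrogens would approach from the start, so that H6-H5 would change before C5-H5. It expected C4-C2 to give way only afterwards, so that the path would run in two stages through its single transition state.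

Two conventions are needed for the walk along the path. On energies, unless something else is named, an energy here is an electronic energy at B3LYP-D3(BJ)/def2-SVP in the gas phase, and a barrier is counted from the minimum at the reactant end of the path. On bonding, bond orders are Wiberg bond orders in the IAO basis.

Where do the atoms stand near the reactant end? The thing to look at is the distance between the two hydrogens and the length of the central carbon-carbon bond: at 2% of the stretch of the path in which the bonds change the electronic energy at B3LYP-D3(BJ)/def2-SVP in the gas phase is 37.3 kcal/mol above the minimum at the reactant end of the path, with H6-H5 at 1.64 Å (bond order 0.02), C6-H6 at 1.10 Å (0.93), C4-C2 at 2.03 Å (0.85), C5-H5 at 1.11 Å (0.94).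

Where does the top of the path lie? According to the calculation, the transition state lies at 59% of the stretch of the path in which the bonds change. On the position: the blind forecast that the transition state would be late holds: judged by how far the bond changes have come, the transition state is late.

How high is that top? The calculation gives a barrier of 90.9 kcal/mol in electronic energy above the minimum at the reactant end of the path at B3LYP-D3(BJ)/def2-SVP in the gas phase. With the energy taken again on the same geometry, it gives a barrier of 99.4 kcal/mol in electronic energy above the minimum at the reactant end of the path at ωB97M-V/def2-TZVP//B3LYP-D3(BJ)/def2-SVP in the gas phase. On the height: the blind forecast of 88.0 kcal/mol for the barrier in electronic energy above the minimum at the reactant end of the path at B3LYP-D3(BJ)/def2-SVP in the gas phase came out 2.9 kcal/mol too low.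

What does the molecule look like beyond the top? The new hydrogen molecule and the three parting contacts are again the things to inspect: at 74% of the stretch of the path in which the bonds change the electronic energy at B3LYP-D3(BJ)/def2-SVP in the gas phase is 86.5 kcal/mol above the minimum at the reactant end of the path, with H6-H5 at 0.79 Å (bond order 0.79), C6-H6 at 1.77 Å (0.12), C4-C2 at 2.44 Å (0.14), C5-H5 at 1.72 Å (0.15).

Do the bonds change in turn? For the two bonds from carbon to hydrogen, the calculation finds that along the path C6-H6 and C5-H5 change together. On the shape of the path: the blind forecast that the path would run in two stages does not hold: along the path the bonds change in one stage. On the sequence of the two bonds to H5: the forecast that H6-H5 would change before C5-H5 along the path stays open: the calculation does not settle it.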